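`COC(=O)[C:2]1=[CH:5][CH:3]=[CH:4]C1.FC(F)[CH:7]=[O:1]`

The question is how the barrier for adding an aldehyde across a cyclopentadiene changes as the group on C2 varies, and which other quantity changes with it.

The group in question sits directly on a reacting atom, C2, in each diene: `COC(=O)[C:2]1=[CH:5][CH:3]=[CH:4]C1` in the methoxycarbonyl member, `CO[C:2]1=[CH:5][CH:3]=[CH:4]C1` in the methoxy member, `CC[C:2]1=[CH:5][CH:3]=[CH:4]C1` in the ethyl member and `C[C:2]1=[CH:5][CH:3]=[CH:4]C1` in the methyl member. C4, the other end of the diene, bears only hydrogen and is joined to C2 through the ring methylene. The partner in every member is the aldehyde `[O:1]=[CH:7]C(F)F`, whose carbon C7 bears a hydrogen and a difluoromethyl group, with the carbonyl oxygen O1 as its other reacting atom.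

Drawn with labels, the methoxycarbonyl member runs `COC(=O)[C:2]1=[CH:5][CH:3]=[CH:4]C1.FC(F)[CH:7]=[O:1]>>COC(=O)[C@@:2]12C[C@@H:4]([CH:3]=[CH:5]1)[C@@H:7](C(F)F)[O:1]2`. The other three members are drawn the same way, with their own group on C2. Two bonds form in each: C4-C7 forms and C2-O1 forms. The carbonyl bond C7-O1 drops to a single bond. In the diene, C5-C2 and C4-C3 drop to single bonds, and C3-C5 rises to a double bond. The reacting atoms C2, C5, C3, C4, C7 and O1 form a ring of six atoms at the transition state. In the product the ring methylene bridges C2 and C4, and the group stays on C2, now bonded to O1.

What differs from member to member is the group alone. In the methoxy member an oxygen is bonded to C2, and that oxygen carries a methyl group. In the other three members a carbon is bonded to C2. In the methoxycarbonyl member that carbon is a carbonyl carbon, with a double bond to oxygen and a methoxy group on it. In the methyl and ethyl members it is a saturated carbon, and these two differ by one methylene. As drawn, the members therefore fall into three groups: the oxygen-bound methoxy member, the carbonyl-bound methoxycarbonyl member, and the methyl and ethyl pair. In all of them the group stands on the diene carbon that takes up O1, and C4, which takes up C7, stays the same.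

The forecaster reasoned that the two fluorines would make the aldehyde strongly electron-poor. It reasoned that the diene would supply the electrons and that the barrier would fall as the diene became richer. The forecaster expected that a group on C2 able to stabilise positive charge there would lower the barrier. A group withdrawing electrons from C2 should raise it. The forecaster thought that the methoxy group would be the best donor through its lone pair and that the methoxy member would have the lowest barrier. The forecaster judged that the ester group would deplete the diene and that the methoxycarbonyl member would have the highest barrier. Methyl and ethyl should be weak donors of similar strength, with the ethyl member slightly lower because its extra carbon would donate a little more.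

Now the energies. Unless the sentence names something else, read every energy as electronic energy at ωB97M-V/def2-TZVP on geometries from B3LYP-D3(BJ)/def2-SVP in the gas phase and every barrier as measured from the separated molecules. The blind forecast that the barriers would rise in the order the methoxy member, the ethyl member, the methyl member and the methoxycarbonyl member holds as far as the calculation tells them apart: in rising order of the barrier in electronic energy above the separated molecules at ωB97M-V/def2-TZVP//B3LYP-D3(BJ)/def2-SVP in the gas phase: the methoxy member, 6.1 kcal/mol; the methyl member, 9.4 kcal/mol, and the ethyl member, 9.6 kcal/mol, about the same; the methoxycarbonyl member, 15.9 kcal/mol. Across the four members the calculation finds a range of 9.8 kcal/mol between the lowest and the highest value of the barrier in electronic energy above the separated molecules at ωB97M-V/def2-TZVP//B3LYP-D3(BJ)/def2-SVP in the gas phase in the series. A second set of barriers comes with a range of 9.8 kcal/mol between the lowest and the highest value of the barrier in electronic energy above the separated molecules at B3LYP-D3(BJ)/def2-SVP in the gas phase in the series.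

Does the reaction energy change from member to member along with the barrier? In rising order of the reaction energy in electronic energy between the separate, relaxed molecules of the two sides at ωB97M-V/def2-TZVP//B3LYP-D3(BJ)/def2-SVP in the gas phase: the ethyl member, -21.3 kcal/mol, and the methoxy member, -21.2 kcal/mol, and the methyl member, -21.2 kcal/mol, about the same; the methoxycarbonyl member, -13.6 kcal/mol.

The next quantity is how evenly the two new bonds grow. Bond orders are Wiberg bond orders in the IAO basis, at B3LYP-D3(BJ)/def2-SVP. In rising order of the synchronicity at the transition state: the methoxy member, 0.58; the methyl member, 0.71, and the ethyl member, 0.72, and the methoxycarbonyl member, 0.72, about the same.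

What do the distances look like? The optimised structures place the forming bonds at 1.90 Å for C4-C7 and 2.15 Å for C2-O1 at the transition state of the methoxycarbonyl member. Beside that stands 1.92 Å for C4-C7 and 2.27 Å for C2-O1 at the transition state of the methoxy member. Next come 1.95 Å for C4-C7 and 2.18 Å for C2-O1 at the transition state of the ethyl member and 1.94 Å for C4-C7 and 2.18 Å for C2-O1 at the transition state of the methyl member.

Which of the two forming bonds has come further at the saddle point? At the transition state of the methoxycarbonyl member, C4-C7 is further along than C2-O1, and at the transition state of the methoxy member, C2-O1 is less advanced than C4-C7. The remaining pair reads alike: at the transition state of the ethyl member, C2-O1 is less advanced than C4-C7, and at the transition state of the methyl member, C2-O1 is less advanced than C4-C7.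

How far have the two bonds come between them? In the calculation, on average the two forming bonds stand at 44% of their change in bond order at the transition state of the methoxycarbonyl member, and on average the two forming bonds stand at 37% of their change in bond order at the transition state of the methoxy member. For the remaining pair, on average the two forming bonds stand at 41% of their change in bond order at the transition state of the ethyl member, and on average the two forming bonds stand at 41% of their change in bond order at the transition state of the methyl member.

Where on the path do these saddle points stand? The transition state of the methoxy member is early, while the transition state of the methoxycarbonyl member is central. The transition state of the ethyl member is central, and the transition state of the methyl member is central.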